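`[CH:5]#[N+:8][CH2-:6].Clc1cccc([C:2]#[CH:4])c1>>Clc1cccc([C:2]2=[CH:4][CH2:6][N:8]=[CH:5]2)c1`

`[CH:5]#[N+:8][CH2-:6].Fc1c(F)c(F)c([C:2]#[CH:4])c(F)c1F>>Fc1c(F)c(F)c([C:2]2=[CH:4][CH2:6][N:8]=[CH:5]2)c(F)c1F`

Read from left to right, both reactions drawn here are of one class: each is a 1,3-dipolar cycloaddition of a nitrile ylide to an alkyne.

The 3-chlorophenyl member and the pentafluorophenyl member share one partner, the nitrile ylide `[CH:5]#[N+:8][CH2-:6]`. In this chain of three heavy atoms, C5 carries one hydrogen and is triply bonded to N8, N8 bears the formal positive charge, and C6 is a methylene end with the formal negative charge. The other partner is a terminal alkyne: `Clc1cccc([C:2]#[CH:4])c1` in the 3-chlorophenyl member and `Fc1c(F)c(F)c([C:2]#[CH:4])c(F)c1F` in the pentafluorophenyl member. In each alkyne, C4 carries a hydrogen and C2 carries a benzene ring. Two bonds form in both reactions, C5-C2 and C6-C4, and no bond breaks as drawn. C2-C4, a triple bond in the alkyne, is a double bond in the product. The one group that is changed is the aryl group on C2, an atom that gains a bond. In the 3-chlorophenyl member, its ring holds one chlorine atom, meta to the alkyne. In the pentafluorophenyl member, fluorine atoms stand on all five remaining ring positions. These halogen atoms lie further off from the reacting atoms, beyond the ring carbon attached to C2. The products are `Clc1cccc([C:2]2=[CH:4][CH2:6][N:8]=[CH:5]2)c1` and `Fc1c(F)c(F)c([C:2]2=[CH:4][CH2:6][N:8]=[CH:5]2)c(F)c1F`. Each is a neutral molecule with a five-membered ring that contains one nitrogen atom. Round that ring run C2, C4, C6, N8 and C5, with C6 as a methylene group and a double bond between N8 and C5.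

Both kinds of energy are computed on one set of geometries, optimised at B3LYP-D3(BJ)/def2-SVP, with the harmonic frequencies from there; the two barriers have the same kind of zero: the separated molecules; every barrier below is computed at B3LYP-D3(BJ)/def2-SVP in the gas phase; which barrier is the lower is said only for gaps over 1.0 kcal/mol; the zero-point-corrected energy is the electronic energy plus the zero-point energy of the harmonic vibrations.

In electronic energy one finds a barrier of 6.5 kcal/mol for the 3-chlorophenyl member and of 4.2 kcal/mol for the pentafluorophenyl member, a gap of 2.3 kcal/mol with the pentafluorophenyl member as the lower.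

The barriers in the zero-point-corrected energy are 7.3 kcal/mol for the 3-chlorophenyl member and 5.2 kcal/mol for the pentafluorophenyl member, a gap of 2.1 kcal/mol with the pentafluorophenyl member as the lower.

The change from electronic energy to the zero-point-corrected energy moves the 3-chlorophenyl member's barrier by +0.8 kcal/mol and the pentafluorophenyl member's by +1.0 kcal/mol; taken as the pentafluorophenyl member's barrier less the 3-chlorophenyl member's, the gap is -2.3 kcal/mol in electronic energy and -2.1 kcal/mol in the zero-point-corrected energy, a move of 0.2 kcal/mol.

Among 136 counted pairs that 153 reactions of the class form, the median size of a barrier's move is 0.9 kcal/mol, that of a gap's move 0.2 kcal/mol; 0.4 kcal/mol or less is the move of eight gaps in ten; counted over the 99 pairs whose gap is called in electronic energy: the same order in the zero-point-corrected energy in 94, the other order in none, too close to call in 5; the count takes in this pair too.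

If a further pair of this class is in question, the estimate of the gap in the zero-point-corrected energy is the gap in electronic energy, to within 0.4 kcal/mol in eight cases of ten; the barriers themselves move at least twice as far: 0.9 kcal/mol in the median against 0.2 kcal/mol; none of these numbers says how accurate the harmonic treatment is.

This pair's gap moves by 0.2 kcal/mol, within the allowance of 0.4 kcal/mol; and the order stands: the lower barrier is the pentafluorophenyl member's in electronic energy and in the zero-point-corrected energy.

How often such an estimate holds was counted on some computed cases of the class; for further cases it may hold less often.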